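Which bonds have to be made and broken in `[CH2:4]=[S+:1][O-:9].C/[CH:2]=[CH:3]\c1ccncc1>>C[C@H:2]1[CH2:4][S:1][O:9][C@H:3]1c1ccncc1`?

As drawn, from left to right, this step is a 1,3-dipolar cycloaddition of a sulfine (a thiocarbonyl oxide) to an alkene.

Two bonds form, C4-C2 and O9-C3. C4-S1 drops to a single bond, and C2-C3 drops to a single bond.

What does each molecule bring to these bonds? The sulfine `[CH2:4]=[S+:1][O-:9]` is a chain of three heavy atoms: C4, a methylene end, is double-bonded to S1, and S1 is singly bonded to O9. S1 carries a formal positive charge and O9 a formal negative charge.

The alkene `C/[CH:2]=[CH:3]\c1ccncc1` has its double bond between C2 and C3, drawn with the methyl group and the pyridine ring cis to each other. C2, the partner of C4, bears the methyl group and one hydrogen. C3, the partner of O9, bears one hydrogen and the pyridine ring, joined at the ring carbon opposite the nitrogen.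

What is new in the product `C[C@H:2]1[CH2:4][S:1][O:9][C@H:3]1c1ccncc1`? It has a five-membered ring of three carbons, one sulfur and one oxygen, and it carries no formal charge. S1 is now a neutral sulfur between C4 and O9, and C2 and C3 are now stereocentres.

In this class two molecules meet at the saddle point; its barriers here are measured from the separated molecules, at B3LYP-D3(BJ)/def2-SVP, on that level's own geometries and harmonic frequencies, each gas ideal at 1 atm, 298.15 K. The transition state computed for this step is the exo one; the endo one lies lower in energy. Three terms lead from the electronic barrier to the free energy of activation: zero-point energy, thermal enthalpy, and minus the temperature times the entropy, each as a change. For this step the calculation gives 10.2 kcal/mol in electronic energy and 23.9 kcal/mol in free energy: its correction is +13.7 kcal/mol. The entropy term alone comes to +12.8 kcal/mol: at the saddle point two molecules move as one unit, and free motion has turned into vibration.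

Among 491 steps of this class the correction runs from +14.0 kcal/mol to +15.8 kcal/mol in four cases of five, with +14.9 kcal/mol as its median; the step told here lies under that range. An estimate for a further step of the class: its electronic barrier and 14.9 kcal/mol on top, give or take 0.9 kcal/mol; at least four counted steps in five bear that out. 10.2 kcal/mol plus 14.9 kcal/mol makes 25.1 kcal/mol; computed: 23.9 kcal/mol; the gap, 1.2 kcal/mol, lies outside the margin. The def2-SVP basis is too small for the bonds of oxidised sulfur. B3LYP-D3(BJ)/def2-SVP puts this step's electronic barrier too low: on the same geometries ωB97M-V/def2-TZVP gives 21.7 kcal/mol.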